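Student: If I take one saddle point to other levels of theory, how far does its barrier differ from level to level?

Tutor: Let us begin with the drawing: `[CH:4]#[N+:9][CH2-:6].C[Si](C)(C)[C:3]#[CH:5]>>C[Si](C)(C)[C:3]1=[CH:5][CH:4]=[N:9][CH2:6]1`. In the alkyne, C3 bears the trimethylsilyl group and C5 bears a hydrogen. In the other molecule, C4 carries a hydrogen and a triple bond to N9, and N9 is bonded to the methylene end, C6. Two bonds form, C4-C5 and C6-C3, and a ring of five atoms closes: C3, C5, C4, N9 and C6. In the product the trimethylsilyl group sits on C3, a ring atom bonded to C6.

As drawn, from left to right, this step is a 1,3-dipolar cycloaddition of a nitrile ylide to an alkyne.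

The saddle point and the minima on both sides were optimised at B3LYP-D3(BJ)/def2-SVP, and every other level is a single point on those geometries. The level is B3LYP-D3(BJ)/def2-SVP in the gas phase and the energies are given in electronic energy, unless something else is named; a barrier is counted from the separated molecules. How high is the barrier at the geometry's own level, and what does each of the others make of it?

The calculation finds a barrier of 4.3 kcal/mol at B3LYP-D3(BJ)/def2-SVP in the gas phase, in electronic energy, above the separated molecules, alongside a -87.0 kcal/mol reaction energy at B3LYP-D3(BJ)/def2-SVP in the gas phase, in electronic energy, between the separate, relaxed molecules of the two sides.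

The next level keeps the functional and changes the basis set. This single point yields a barrier of 5.8 kcal/mol at B3LYP-D3(BJ)/def2-TZVP//B3LYP-D3(BJ)/def2-SVP in the gas phase, in electronic energy, above the separated molecules, alongside a -81.4 kcal/mol reaction energy at B3LYP-D3(BJ)/def2-TZVP//B3LYP-D3(BJ)/def2-SVP in the gas phase, in electronic energy, between the separate, relaxed molecules of the two sides. As for the shift, in electronic energy in the gas phase, the change from B3LYP-D3(BJ)/def2-SVP to B3LYP-D3(BJ)/def2-TZVP//B3LYP-D3(BJ)/def2-SVP raises the barrier, counted from the separated molecules, by 1.5 kcal/mol.

Now comes a further basis set, with the dispersion correction left out of the level. Here the step has a barrier of 9.4 kcal/mol at B3LYP/6-31G(d)//B3LYP-D3(BJ)/def2-SVP in the gas phase, in electronic energy, above the separated molecules, and with it a -83.9 kcal/mol reaction energy at B3LYP/6-31G(d)//B3LYP-D3(BJ)/def2-SVP in the gas phase, in electronic energy, between the separate, relaxed molecules of the two sides. For this level, in electronic energy in the gas phase, the change from B3LYP-D3(BJ)/def2-SVP to B3LYP/6-31G(d)//B3LYP-D3(BJ)/def2-SVP raises the barrier, counted from the separated molecules, by 5.1 kcal/mol.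

What do other functionals give? The basis set of the earlier single point returns under a new functional, which yields a barrier of 4.3 kcal/mol at PBE0-D3(BJ)/def2-TZVP//B3LYP-D3(BJ)/def2-SVP in the gas phase, in electronic energy, above the separated molecules. The same single point carries a -93.6 kcal/mol reaction energy at PBE0-D3(BJ)/def2-TZVP//B3LYP-D3(BJ)/def2-SVP in the gas phase, in electronic energy, between the separate, relaxed molecules of the two sides. Set against the geometry's own level, in electronic energy in the gas phase, the change from B3LYP-D3(BJ)/def2-SVP to PBE0-D3(BJ)/def2-TZVP//B3LYP-D3(BJ)/def2-SVP moves the barrier, counted from the separated molecules, by 0.0 kcal/mol, which counts as about the same.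

The geometry's own basis set then returns under another functional. On this single point the step has a barrier of 6.8 kcal/mol at ωB97X-D/def2-SVP//B3LYP-D3(BJ)/def2-SVP in the gas phase, in electronic energy, above the separated molecules, alongside a -94.3 kcal/mol reaction energy at ωB97X-D/def2-SVP//B3LYP-D3(BJ)/def2-SVP in the gas phase, in electronic energy, between the separate, relaxed molecules of the two sides. For the shift, in electronic energy in the gas phase, the change from B3LYP-D3(BJ)/def2-SVP to ωB97X-D/def2-SVP//B3LYP-D3(BJ)/def2-SVP raises the barrier, counted from the separated molecules, by 2.5 kcal/mol.

One functional remains, and it comes with a basis set of its own. Its single point yields a barrier of 6.4 kcal/mol at M06-2X/6-311+G(d,p)//B3LYP-D3(BJ)/def2-SVP in the gas phase, in electronic energy, above the separated molecules, alongside a -87.1 kcal/mol reaction energy at M06-2X/6-311+G(d,p)//B3LYP-D3(BJ)/def2-SVP in the gas phase, in electronic energy, between the separate, relaxed molecules of the two sides. Here too we ask for the shift: in electronic energy in the gas phase, the change from B3LYP-D3(BJ)/def2-SVP to M06-2X/6-311+G(d,p)//B3LYP-D3(BJ)/def2-SVP raises the barrier, counted from the separated molecules, by 2.1 kcal/mol.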